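`O[CH-:1][NH+:6]=[CH2:4].N[C:8](=O)[CH3:2]`

I start with the ring. At the saddle point the reacting atoms form a ring of five atoms: C1, N6, C4, C2 and C8. I trace it once round to be sure. C1 is bonded to N6, N6 to C4. Those three come from one molecule, `O[CH-:1][NH+:6]=[CH2:4]`. C2 and C8 come from the other, `N[C:8](=O)[CH3:2]`, where they are bonded to each other.

Now the charges as drawn. C1 carries a formal negative charge and a hydroxyl group. N6 carries the formal positive charge and is drawn with a double bond to the methylene end C4. In the amide, C8 is the carbonyl carbon and C2 is its methyl group.

What must happen to reach `N[C:8](=O)[CH:1](O)[NH:6][CH2:4][CH3:2]`? I go bond by bond. C1-C8 forms. C4-C2 forms. C2-C8 breaks. So the methyl group leaves the carbonyl carbon and ends on C4, while the carbonyl carbon ends on C1. The three-atom unit is inserted between the methyl group and the amide carbon. Two new bonds, one lost bond. The product is an open chain, and no formal charges are left in it.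

The structures of the saddle point and of the minima beside it were optimised at B3LYP-D3(BJ)/def2-SVP. I keep them. Every other level is a single point on them.

My questions are these. How high is the climb? How much does that number move when the level changes? Which way does it move each time?

I need a convention for the energies: what follows is electronic energy at B3LYP-D3(BJ)/def2-SVP in the gas phase wherever nothing else is named, with each barrier counted from the separated molecules.

I take the shifts before the barriers. I begin with the same level stripped of its dispersion term: at B3LYP-D3(BJ)/def2-SVP, in electronic energy, the D3(BJ) dispersion term lowers the barrier, counted from the separated molecules, by 6.9 kcal/mol. Next level. The calculation finds that in electronic energy in the gas phase, the change from B3LYP-D3(BJ)/def2-SVP to M06-2X/def2-TZVP//B3LYP-D3(BJ)/def2-SVP raises the barrier, counted from the separated molecules, by 2.2 kcal/mol. Then the third level, where in electronic energy in the gas phase, the change from B3LYP-D3(BJ)/def2-SVP to ωB97M-V/def2-TZVP//B3LYP-D3(BJ)/def2-SVP moves the barrier, counted from the separated molecules, by 0.3 kcal/mol, which counts as about the same.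

Now the barriers themselves, in the same order. For the geometry's own level the calculation gives a barrier of 33.1 kcal/mol in electronic energy above the separated molecules at B3LYP-D3(BJ)/def2-SVP in the gas phase. With the dispersion term left off it gives a barrier of 39.9 kcal/mol in electronic energy above the separated molecules at B3LYP/def2-SVP//B3LYP-D3(BJ)/def2-SVP in the gas phase. Next it gives a barrier of 35.3 kcal/mol in electronic energy above the separated molecules at M06-2X/def2-TZVP//B3LYP-D3(BJ)/def2-SVP in the gas phase. For the remaining level it gives a barrier of 33.4 kcal/mol in electronic energy above the separated molecules at ωB97M-V/def2-TZVP//B3LYP-D3(BJ)/def2-SVP in the gas phase.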